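Given `C/[CH:3]=[CH:1]/[CH:9]=[CH2:7].C[C:5]#[C:2]C#N>>C[C@@H:3]1[CH:1]=[CH:9][CH2:7][C:2](C#N)=[C:5]1C`, the forecaster thought of the cyano group on C2 and of what it should do to the triple bond. As drawn, from left to right, this step is a Diels-Alder reaction with an alkyne as the dienophile. Partner A is `[CH2:7]=[CH:9]/[CH:1]=[CH:3]/C`, which bears C1, C3, C7 and C9, and partner B is `C[C:5]#[C:2]C#N`, which bears C2 and C5.

Read the drawing atom by atom. In partner A, C3 carries a methyl group and C7 is a plain methylene end, with C1 and C9 between them. In partner B, C2 carries the cyano group and C5 a methyl group. Two new bonds form, C7-C2 and C3-C5, and a six-membered ring closes. C1-C3 and C7-C9 each drop to a single bond, C9-C1 rises to a double bond, and C2-C5, drawn triple on the left, is drawn double on the right. The two methyl groups end up on neighbouring ring carbons, C3 and C5, and the cyano group stands next to them on C2.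

The forecaster reasoned, probably mistakenly, that the cyano group would make C2 the most polarised carbon of the alkyne; it is the far carbon, C5, that this group leaves more electron-poor. From that premise the forecaster argued that C7-C2 should be the more advanced bond at the transition state, since that bond would join the plain end to the cyano-bearing carbon. The forecaster expected C3-C5 to lag and to be clearly longer, since it would link two methyl-bearing carbons and since the forecaster mistook C5 for the less electrophilic alkyne carbon, when the cyano group in fact makes it the more electrophilic one. The forecaster thought that two molecules becoming one would pay for lost translational and rotational freedom in the free energy. It assumed as well that an alkyne would react somewhat less readily than the matching alkene. The forecaster inferred a figure for the barrier from those two points. It pictured both new bonds partly formed with the ring still open, and it judged the transition state to sit centrally along the path.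

Now to the computed saddle point and its two new bonds. The optimised structure has C7-C2 at 2.31 Å at the transition state. The forecast of 2.15 Å for C7-C2 proved 0.16 Å too short. The second new bond sits with C3-C5 at 2.32 Å. The forecast of 2.35 Å for C3-C5 proved 0.03 Å too long, which counts as a hit. The closed ring has C7-C2 at 1.51 Å at the product end of the path and C3-C5 at 1.52 Å.

The next thing a chemist asks is how much bonding those distances carry. Bond orders are Wiberg bond orders in the IAO basis and charges are IAO charges, at B3LYP-D3(BJ)/def2-SVP. The two new contacts carry C7-C2 with a bond order of 0.27 at the transition state and C3-C5 with a bond order of 0.30. On partner A the old framework shows C9-C1 with a bond order of 1.33, C7-C9 with a bond order of 1.58 and C1-C3 with a bond order of 1.53. The alkyne carbons of partner B show C2-C5 with a bond order of 2.31. Along the path C3-C5 and C7-C2 change together. The calculation gives a synchronicity of 0.96 at the transition state. The path has a single stage.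

How far along the path does this structure stand? C7-C2 stands at 27% of its change in bond order at the transition state, and C3-C5 stands at 29% of its change in bond order. On average the two forming bonds stand at 28% of their change in bond order. The blind forecast that the transition state would be central does not hold: the saddle point is early.

What remains is the cost of reaching this point. Unless something else is named, an energy here is a free energy (harmonic, 1 M) at ωB97M-V/def2-TZVP on geometries from B3LYP-D3(BJ)/def2-SVP in the gas phase and a barrier is counted from the separated molecules. A look at the frontier orbitals comes first. Partner A brings the HOMO of partner A at -6.2 eV at B3LYP-D3(BJ)/def2-SVP and the LUMO of partner A at -0.8 eV at B3LYP-D3(BJ)/def2-SVP. Partner B brings the HOMO of partner B at -8.0 eV at B3LYP-D3(BJ)/def2-SVP and the LUMO of partner B at -1.2 eV at B3LYP-D3(BJ)/def2-SVP. Pairing them across the two molecules, the gap from the HOMO of partner B to the LUMO of partner A at B3LYP-D3(BJ)/def2-SVP, 7.2 eV, is larger than the gap from the HOMO of partner A to the LUMO of partner B at B3LYP-D3(BJ)/def2-SVP, 5.0 eV. The charge on each molecule is the next item: partner A has given up 0.14 e of charge at the transition state, and partner B has taken up 0.14 e of charge at the transition state.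

Bending the two molecules into shape is the opening bill. It starts with 15.9 kcal/mol of electronic energy to distort partner A into its transition-state shape at B3LYP-D3(BJ)/def2-SVP in the gas phase. Next comes 17.4 kcal/mol of electronic energy to distort partner B into its transition-state shape at B3LYP-D3(BJ)/def2-SVP in the gas phase. Against these stands an electronic interaction energy of -14.6 kcal/mol between the two distorted partners at the transition state at B3LYP-D3(BJ)/def2-SVP in the gas phase. The 15.9 kcal/mol of electronic energy to distort partner A, the 17.4 kcal/mol of electronic energy to distort partner B and the electronic interaction energy of -14.6 kcal/mol between them add up to the barrier of 18.7 kcal/mol in electronic energy above the separated molecules at B3LYP-D3(BJ)/def2-SVP in the gas phase. The whole step comes with a reaction energy that comes to -46.1 kcal/mol between the separate, relaxed molecules of the two sides, in free energy (harmonic, 1 M) at ωB97M-V/def2-TZVP//B3LYP-D3(BJ)/def2-SVP in the gas phase. In the end the figure a chemist plans around is a 35.3 kcal/mol barrier above the separated molecules, in free energy (harmonic, 1 M) at ωB97M-V/def2-TZVP//B3LYP-D3(BJ)/def2-SVP in the gas phase. The blind forecast of 31.0 kcal/mol for the barrier in free energy (harmonic, 1 M) above the separated molecules at ωB97M-V/def2-TZVP//B3LYP-D3(BJ)/def2-SVP in the gas phase proved 4.3 kcal/mol too low.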